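`F/[CH:1]=[CH:9]/[CH2:2][O:3][CH:6]=[CH2:5]`

In this reaction the bond C5-C1 forms and the bond O3-C2 breaks: `F/[CH:1]=[CH:9]/[CH2:2][O:3][CH:6]=[CH2:5]>>F[C@H:1]([CH2:5][CH:6]=[O:3])[CH:9]=[CH2:2]`. The reactant is `C=COC/C=C/F`, labelled `F/[CH:1]=[CH:9]/[CH2:2][O:3][CH:6]=[CH2:5]`, an open-chain ether in which the oxygen O3 links two carbon chains. On one side, O3 carries C6, a carbon with one hydrogen that is double-bonded to the methylene end C5. On the other side, O3 carries the methylene carbon C2, which is joined to C9. C9 is double-bonded to C1, the end of this chain. C1 bears the molecule's one substituent other than hydrogen, a fluorine atom, and across the C9-C1 double bond the fluorine atom and C2 stand trans. C2, C5, C6 and C9 carry hydrogen alone, so the fluorine atom stands directly on one of the two carbons of the new bond, while its partner C5 is a bare methylene end. The atoms C1, C9, C2, O3, C6 and C5 make up a ring of six atoms at the saddle point, and that ring is boat-shaped. In the same step, C6-O3 rises to a double bond and C2-C9 rises to a double bond, while C5-C6 drops to a single bond and C9-C1 drops to a single bond. The product is `C=C[C@H](F)CC=O`, labelled `F[C@H:1]([CH2:5][CH:6]=[O:3])[CH:9]=[CH2:2]`, an open-chain aldehyde. O3 is now its carbonyl oxygen, and C6, with its hydrogen, is the aldehyde carbon. C5 has become the methylene link between C6 and C1. C2 is now the methylene end of a terminal double bond, and C9 is the inner carbon of that double bond. The fluorine atom stays on C1, which now carries four different groups: fluorine, hydrogen, C5 and C9. C1 is thus a stereocentre, drawn here in one configuration. This reaction's class has a card, which rests on 54 reactions of our own computing; each is, as drawn, a Claisen-type [3,3]-sigmatropic rearrangement of an allyl vinyl or allyl aryl ether, sulfide or amine, and has a path that joins its two ends; all of them are computed here along the path that passes through a boat-shaped saddle point, start from a 6-substituted allyl vinyl ether, and vary in the (E) group on the end carbon of the allyl part. Energies are electronic energies at ωB97M-V/def2-TZVP//B3LYP-D3(BJ)/def2-SVP in the gas phase; a barrier counts from the minimum at the reactant end of the path. On the card the middle eight tenths of the barriers run from 35.6 kcal/mol to 38.0 kcal/mol, around a median of 37.1 kcal/mol. As an estimate for a member left out, the median of the others has a mean absolute error of 0.7 kcal/mol; for 93% of the members it lies within two kcal/mol. This reaction's own estimate, made without it, is 37.1 kcal/mol. The barrier from the calculation itself is 36.6 kcal/mol. That lies inside the span of the card's middle eight tenths. The estimate is 0.5 kcal/mol too high; this miss is about as large as the card's mean error, 0.7 kcal/mol. At the saddle point, for C5-C1 eight of ten of the card's reactions have 2.40 Å to 2.48 Å, the card estimates 2.45 Å, and the calculation gives 2.40 Å; for O3-C2 eight of ten of the card's reactions have 1.98 Å to 2.08 Å, the card estimates 2.03 Å, and the calculation gives 2.00 Å. As judged by how far its bonds have changed, the saddle point is central.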